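I start with what is drawn. The reactant `CC1(C)[N:5]=[CH:2][O:1][CH2:8]1` is a five-membered ring. O1 sits between the methylene carbon C8 and the imine carbon C2. N5 is double-bonded to C2 and single-bonded to the ring carbon that carries two methyl groups. That same carbon is the other neighbour of C8. The product `CC1(C)[N:5]([CH:2]=[O:1])[CH2:8]1` is a three-membered ring made of N5, C8 and the dimethyl carbon, with a formyl group on N5.

Now the bookkeeping. C8-O1 breaks. C8-N5 forms. O1-C2 rises to a double bond. C2-N5 drops to a single bond. The reacting atoms C8, O1, C2 and N5 form a ring of four atoms at the transition state. C8 moves from one end of the three-atom unit to the other.

What would one expect from the structures alone? The forecaster reasoned that the new bond must close a three-membered ring, and it reasoned that the attack on C8 could never come cleanly from the back. It thought that the product should lie above the reactant in energy, so the transition state should look like the product. It expected the carbon-oxygen bond to loosen before the carbon-nitrogen bond closes. The forecaster argued that O1 could shift its electrons into the forming carbonyl with C2, and it argued that the nitrogen lone pair would line up only as C8 pivots toward it. It expected a single saddle with no intermediate. It guessed a barrier on these grounds.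

Now I walk the path. Two conventions come with me. On the energies, barriers are counted from the minimum at the reactant end of the path; unless something else is named they are given in electronic energy, in the gas phase, at B3LYP-D3(BJ)/def2-SVP. On the bonds, bond orders are Wiberg bond orders in the IAO basis.

I want a point on the way up. I look at both bonds to C8 there. The calculation gives this stop: at 24% of the stretch of the path in which the bonds change the electronic energy at B3LYP-D3(BJ)/def2-SVP in the gas phase is 39.7 kcal/mol above the minimum at the reactant end of the path, with C8-N5 at 2.28 Å (bond order 0.09), C8-O1 at 2.02 Å (0.65).

Next I go to the top. Again I look at where C8 stands between O1 and N5. According to the calculation, at 55% of that stretch the energy is 55.7 kcal/mol, with C8-N5 at 2.12 Å (bond order 0.45), C8-O1 at 2.37 Å (0.23).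

Which bond to C8 goes first? On the sequence, the blind forecast that C8-O1 would change before C8-N5 along the path holds: along the path C8-O1 changes before C8-N5.

Where does the saddle lie? On its position, the forecast that the transition state would be late holds: judged by how far the bond changes have come, the transition state is late.

Does anything interrupt the path on the way? On its shape, the forecast that the path would run in one stage holds: the path has a single stage.

How high is the climb? The calculation gives a barrier of 55.7 kcal/mol in electronic energy above the minimum at the reactant end of the path at B3LYP-D3(BJ)/def2-SVP in the gas phase. A second treatment on the same geometry gives a barrier of 60.2 kcal/mol in electronic energy above the minimum at the reactant end of the path at ωB97M-V/def2-TZVP//B3LYP-D3(BJ)/def2-SVP in the gas phase. On the height, the blind forecast of 52.0 kcal/mol for the barrier in electronic energy above the minimum at the reactant end of the path at B3LYP-D3(BJ)/def2-SVP in the gas phase came out 3.7 kcal/mol too low.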